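`[CH2:9]=[N+:4]=[N-:5].CC(C)(C)[C:3](C1CC1)=[S:1]`

Five atoms form the ring in which the bonds change: C9, N4, N5, C3 and S1. Three of them come from the diazo compound `[CH2:9]=[N+:4]=[N-:5]`, where the methylene end C9 is joined to N4, and N4 to the terminal N5. The other two come from the thiocarbonyl compound `CC(C)(C)[C:3](=[S:1])C1CC1`, where C3 is double-bonded to S1 and carries a tert-butyl group and a cyclopropyl group. The change as drawn is `[CH2:9]=[N+:4]=[N-:5].CC(C)(C)[C:3](C1CC1)=[S:1]>>CC(C)(C)[C@@:3]1(C2CC2)[N:5]=[N:4][CH2:9][S:1]1`.

As drawn, from left to right, this step is a 1,3-dipolar cycloaddition of a diazo compound to a thiocarbonyl group.

Two new bonds are needed to close the ring: C9-S1 forms on one side and N5-C3 on the other. Each partner brings one end to each new bond, C9 and N5 from the diazo compound, S1 and C3 from the thiocarbonyl compound. C9-N4 drops to a single bond, and S1-C3 drops to a single bond as well. In the drawn product, S1 is bonded to both C3 and C9, and N5 is bonded to both C3 and N4. The tert-butyl and cyclopropyl groups stay on C3, and none of their atoms belongs to the new ring. Bond orders are Wiberg bond orders in the IAO basis.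

Where on the path does the transition state lie? The transition state comes at 46% of the stretch of the path in which the bonds change. The path has a single stage.

How far have the two new bonds come at that point? The two forming bonds have made 33% of their change in bond order at the transition state, on average: by that measure (under 40% early, over 60% late) it is early; where it lies on the way, in per cent of the stretch, is another measure.

Energies come next: unless something else is named, barriers are counted from the complex of the two partners and given in electronic energy, in the gas phase, at B3LYP-D3(BJ)/def2-SVP. How high is the barrier to closing the ring? The calculation gives a 9.7 kcal/mol barrier at B3LYP-D3(BJ)/def2-SVP in the gas phase, in electronic energy, above the complex of the two partners, and right beside it stands an 11.6 kcal/mol barrier at ωB97M-V/def2-TZVP//B3LYP-D3(BJ)/def2-SVP in the gas phase, in electronic energy, above the complex of the two partners.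

The atoms to watch now are C9 and S1 on one side, N5 and C3 on the other: once 49% of the stretch of the path in which the bonds change lies behind, the electronic energy at B3LYP-D3(BJ)/def2-SVP in the gas phase has come to 9.6 kcal/mol above the complex of the two partners; C9-S1 measures 2.42 Å (bond order 0.39), N5-C3 measures 2.21 Å (0.35).

How long are C9-S1 and N5-C3 on the product side of the barrier? Once 97% of that stretch lies behind, the energy has come to -17.4 kcal/mol; C9-S1 measures 1.89 Å (bond order 0.94), N5-C3 measures 1.62 Å (0.89).

The path goes on beyond the point at 97% of that stretch: the energy there is still 4.9 kcal/mol above the minimum at the product end of the path. For the whole step the calculation has a -22.3 kcal/mol reaction energy at B3LYP-D3(BJ)/def2-SVP in the gas phase, in electronic energy, between the minima at the two ends of the path. On the same geometries the more reliable ωB97M-V/def2-TZVP gives this step a reaction energy of -29.3 kcal/mol.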